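Let us write the step on the board and look at which groups sit on the reacting atoms: `Fc1c(F)c(F)c([C:8]#[N+:3][S-:9])c(F)c1F.C[C:1]#[C:4]Br>>C[c:1]1[c:8](-c2c(F)c(F)c(F)c(F)c2F)[n:3][s:9][c:4]1Br`. On the left, C8 carries a pentafluorophenyl ring and is joined to N3, and N3 is joined to the terminal sulfur S9. In the second molecule, C1 carries a methyl group and C4 carries a bromine atom, with a triple bond between these two carbons. The drawing asks for two new bonds, C8-C1 and S9-C4. The product holds a five-membered ring.

The step drawn here, read from left to right, is a 1,3-dipolar cycloaddition of a nitrile sulfide to an alkyne.

Before we bring in any numbers, let us follow what a forecaster made of these structures. The forecaster reasoned that a nitrile sulfide is a high-energy and weakly bound dipole. It thought that a small orbital gap should govern the barrier. It reasoned that the electronic energy counts no entropic cost. For the far end of the step, the forecaster judged that the product gains aromatic stabilization in the new ring. It reasoned that two pi bonds become two sigma bonds and that an unstable dipole is used up. The forecaster concluded that the reaction should release energy.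

Now we need a common footing for our energies. For everything on this board, energies are given in electronic energy at ωB97M-V/def2-TZVP//B3LYP-D3(BJ)/def2-SVP in the gas phase, unless something else is named, and a barrier is counted from the separated molecules. At the saddle point, the calculation gives a barrier of 13.5 kcal/mol in electronic energy above the separated molecules at ωB97M-V/def2-TZVP//B3LYP-D3(BJ)/def2-SVP in the gas phase. The blind forecast of 13.0 kcal/mol for the barrier in electronic energy above the separated molecules at ωB97M-V/def2-TZVP//B3LYP-D3(BJ)/def2-SVP in the gas phase was 0.5 kcal/mol too low, which counts as a hit.

That is our starting entry, and we can now walk through the other kinds of energy for the same saddle point. With zero-point energy included, we write a barrier of 14.2 kcal/mol in electronic energy with zero-point energy above the separated molecules at ωB97M-V/def2-TZVP//B3LYP-D3(BJ)/def2-SVP in the gas phase.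

The enthalpy of activation is the enthalpy of the saddle point minus that of the separated molecules: electronic energy plus zero-point energy, thermal energy and the pressure-volume term.

The next entry on the board is a barrier of 13.9 kcal/mol in enthalpy above the separated molecules at ωB97M-V/def2-TZVP//B3LYP-D3(BJ)/def2-SVP in the gas phase. Free energy comes after that, and here the calculation places a barrier of 25.3 kcal/mol in free energy (harmonic, 1 atm) above the separated molecules at ωB97M-V/def2-TZVP//B3LYP-D3(BJ)/def2-SVP in the gas phase. Seen as a shift, going from electronic energy to free energy (harmonic, 1 atm) at B3LYP-D3(BJ)/def2-SVP in the gas phase raises the barrier, counted from the separated molecules, by 11.8 kcal/mol. The treatment of the low modes is our next choice, and it leads to a barrier of 26.5 kcal/mol in free energy (low modes after Grimme, 1 atm) above the separated molecules at ωB97M-V/def2-TZVP//B3LYP-D3(BJ)/def2-SVP in the gas phase.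

The standard state is the last choice on our list. On the harmonic side we write a barrier of 23.4 kcal/mol in free energy (harmonic, 1 M) above the separated molecules at ωB97M-V/def2-TZVP//B3LYP-D3(BJ)/def2-SVP in the gas phase. Beside it stands a barrier of 24.6 kcal/mol in free energy (low modes after Grimme, 1 M) above the separated molecules at ωB97M-V/def2-TZVP//B3LYP-D3(BJ)/def2-SVP in the gas phase.

Now let us go to where the step leads. The path has a reaction energy of -85.2 kcal/mol in electronic energy between the minima at the two ends of the path at ωB97M-V/def2-TZVP//B3LYP-D3(BJ)/def2-SVP in the gas phase. Our geometry method gives a reaction energy of -73.6 kcal/mol in electronic energy between the minima at the two ends of the path at B3LYP-D3(BJ)/def2-SVP in the gas phase. The board also carries a reaction energy of -91.5 kcal/mol in electronic energy between the separate, relaxed molecules of the two sides at ωB97M-V/def2-TZVP//B3LYP-D3(BJ)/def2-SVP in the gas phase. The blind forecast of -68.0 kcal/mol for the reaction energy in electronic energy between the separate, relaxed molecules of the two sides at ωB97M-V/def2-TZVP//B3LYP-D3(BJ)/def2-SVP in the gas phase was 23.5 kcal/mol too high.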